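Start with what you can see. In `Cc1cccc([C:5]#[N+:1][S-:6])c1`, C5 carries a benzene ring with a methyl group meta to it, and C5 is triple-bonded to N1, which bears a formal plus charge; S6 at the end of the chain bears a formal minus charge. In `[CH:2]#[C:3]Cl`, C3 carries the chlorine and C2 the hydrogen. Put the partners side by side and you get this step: `Cc1cccc([C:5]#[N+:1][S-:6])c1.Cl[C:3]#[CH:2]>>Cc1cccc(-[c:5]2[n:1][s:6][c:3](Cl)[cH:2]2)c1`. The step drawn here, read from left to right, is a 1,3-dipolar cycloaddition of a nitrile sulfide to an alkyne. The product holds a five-membered ring. Which bonds are new? C5-C2 forms and S6-C3 forms.

What height should you look for? The forecaster reasoned that the nitrile sulfide was an easily distorted dipole of high energy. It thought that the alkyne needed little distortion. The barrier should then be low. And the energy released? The forecaster argued that two pi bonds would be traded for two new sigma bonds. It reasoned that the new ring would add stabilization and that a nitrile sulfide lay high in energy. The step should then be strongly downhill.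

Before any number, fix the terms: the level is ωB97M-V/def2-TZVP//B3LYP-D3(BJ)/def2-SVP in the gas phase and the energies are given in electronic energy, unless something else is named; a barrier is counted from the separated molecules. How high is the climb, then? The calculation gives a barrier in electronic energy above the separated molecules at ωB97M-V/def2-TZVP//B3LYP-D3(BJ)/def2-SVP in the gas phase that comes to 12.4 kcal/mol. The blind forecast of 11.0 kcal/mol for the barrier in electronic energy above the separated molecules at ωB97M-V/def2-TZVP//B3LYP-D3(BJ)/def2-SVP in the gas phase was 1.4 kcal/mol too low, which counts as a hit.

Does the zero matter? Move it and you get a barrier in electronic energy above the complex of the two partners at ωB97M-V/def2-TZVP//B3LYP-D3(BJ)/def2-SVP in the gas phase that comes to 16.0 kcal/mol. How far apart do the two zeros lie? Counted from the complex of the two partners the barrier in electronic energy at B3LYP-D3(BJ)/def2-SVP in the gas phase is 4.8 kcal/mol higher than counted from the separated molecules. Keep basis-set superposition in mind: with a double-zeta basis, partners that sit close use each other's basis functions, so the complex and the saddle point both come out a few kcal/mol too low relative to the separated molecules.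

Now hold the geometries still and change the method. On the geometries optimised at B3LYP-D3(BJ)/def2-SVP, the saddle point's and those of the minima on both sides, the barrier in electronic energy above the separated molecules in the gas phase comes to 8.5 kcal/mol at B3LYP-D3(BJ)/def2-SVP, 12.5 kcal/mol at M06-2X/6-31G(d), 13.8 kcal/mol at ωB97X-D/6-311+G(d,p) and 12.4 kcal/mol at ωB97M-V/def2-TZVP. Take the shift one method at a time. Set against B3LYP-D3(BJ)/def2-SVP, M06-2X/6-31G(d)//B3LYP-D3(BJ)/def2-SVP raises the barrier, counted from the separated molecules, by 4.0 kcal/mol, both in electronic energy in the gas phase. Set against B3LYP-D3(BJ)/def2-SVP, ωB97X-D/6-311+G(d,p)//B3LYP-D3(BJ)/def2-SVP raises the barrier, counted from the separated molecules, by 5.3 kcal/mol, both in electronic energy in the gas phase.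

What about a continuum around the molecules? Going from the gas phase to a conductor-like polarizable continuum model of acetonitrile at B3LYP-D3(BJ)/def2-SVP, in electronic energy, raises the barrier, counted from the separated molecules, by 2.1 kcal/mol, and going from the gas phase to the SMD (solvation model based on density) continuum model of acetonitrile at B3LYP-D3(BJ)/def2-SVP, in electronic energy, raises the barrier, counted from the separated molecules, by 1.6 kcal/mol. Next comes the other solvent, in both models: going from the gas phase to a conductor-like polarizable continuum model of toluene at B3LYP-D3(BJ)/def2-SVP, in electronic energy, raises the barrier, counted from the separated molecules, by 1.1 kcal/mol, and going from the gas phase to the SMD (solvation model based on density) continuum model of toluene at B3LYP-D3(BJ)/def2-SVP, in electronic energy, raises the barrier, counted from the separated molecules, by 1.4 kcal/mol.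

Where does the step lead? The path closes with a reaction energy of -86.5 kcal/mol in electronic energy between the minima at the two ends of the path at ωB97M-V/def2-TZVP//B3LYP-D3(BJ)/def2-SVP in the gas phase. The geometry's own method gives a reaction energy of -78.9 kcal/mol in electronic energy between the minima at the two ends of the path at B3LYP-D3(BJ)/def2-SVP in the gas phase. The free molecules give a reaction energy of -90.1 kcal/mol in electronic energy between the separate, relaxed molecules of the two sides at ωB97M-V/def2-TZVP//B3LYP-D3(BJ)/def2-SVP in the gas phase. The blind forecast of -70.0 kcal/mol for the reaction energy in electronic energy between the separate, relaxed molecules of the two sides at ωB97M-V/def2-TZVP//B3LYP-D3(BJ)/def2-SVP in the gas phase was 20.1 kcal/mol too high.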